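`C[C:8](C)=[C:7](N)[NH:1][CH:4](C)C`

How high is the climb when H4 crosses from C4 to C8 in this molecule, and where along the way does the transition state lie?

Let us start with what is drawn, since everything else grows from it. C4 is a methine carbon: it bears two methyl groups and H4, and it sits on the nitrogen N1. N1 carries a hydrogen of its own and links C4 to C7. C7 bears an amino group and is double-bonded to C8, and C8 carries two methyl groups. Here is the step as drawn: `C[C:8](C)=[C:7](N)[NH:1][CH:4](C)C>>C[CH:8](C)/[C:7](N)=[NH+:1]\[C-:4](C)C`.

Compare the two sides. On the right, the former H4 stands on C8. C4 bears a formal negative charge, N1 bears a formal positive charge, and N1 is drawn doubly bonded to C7. So C8-H4 forms, C4-H4 breaks, and C7-C8 drops to a single bond. No other bond forms or breaks.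

What can be said about this step before any calculation? From the structures alone one would expect a costly step. The forecaster reasoned that the carbanion at C4 would have nothing to stabilise it (a mistake, since the adjacent iminium stabilises it as part of an azomethine ylide) and would lie high above the neutral reactant. The forecaster thought that the amino group on C7 and the methyl groups on C8 would help a little, and it concluded that this help would fall short of making up for the carbanion. The forecaster judged that a step so unfavourable should have a late transition state resembling the product. The forecaster pictured the hydrogen crossing through a cramped ring-like arrangement with a bent bridge. It reasoned that a light hydrogen in such a constrained geometry would let C4-H4 break ahead of the formation of C8-H4. It thought that the shift of the double bond at C7 would go along with the hydrogen in one continuous motion, so that the path would have a single stage. It inferred a figure for the barrier from the unfavourable product and the cramped bridge.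

Now to the calculation, and first a word on how its energies are counted: barriers are counted from the minimum at the reactant end of the path; unless something else is named they are given in electronic energy, in the gas phase, at B3LYP-D3(BJ)/def2-SVP. For the bonds, the charges are IAO charges and the bond orders are of Wiberg's kind, in the IAO basis.

So where is the saddle point? The transition state comes at 24% of the stretch of the path in which the bonds change. Look at H4 and its two carbons: at 24% of the stretch of the path in which the bonds change the electronic energy at B3LYP-D3(BJ)/def2-SVP in the gas phase is 51.9 kcal/mol above the minimum at the reactant end of the path, with C8-H4 at 1.34 Å (bond order 0.54), C4-H4 at 1.61 Å (0.36).

How high is that? The climb comes out as a barrier of 51.9 kcal/mol in electronic energy above the minimum at the reactant end of the path at B3LYP-D3(BJ)/def2-SVP in the gas phase. Beside it stands a barrier of 57.2 kcal/mol in electronic energy above the minimum at the reactant end of the path at ωB97M-V/def2-TZVP//B3LYP-D3(BJ)/def2-SVP in the gas phase. The blind forecast of 58.0 kcal/mol for the barrier in electronic energy above the minimum at the reactant end of the path at B3LYP-D3(BJ)/def2-SVP in the gas phase came out 6.1 kcal/mol too high.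

Next comes the place of the saddle point within the bond changes. There, the blind forecast that the transition state would be late does not hold: judged by how far the bond changes have come, the transition state is central.

Then the question of sequence: do C4-H4 and C8-H4 change together, or one after the other? Take each bond in turn and ask where it reaches the middle of its change. C8-H4 reaches half of its change at 22% of the stretch of the path in which the bonds change, and C4-H4 reaches half of its change at 22% of that stretch. The blind forecast that C4-H4 would change before C8-H4 along the path does not hold: along the path C4-H4 and C8-H4 change together.

And does the path break into separate parts? The forecast that the path would run in one stage holds: the path has a single stage.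

What do C4-H4 and C8-H4 look like at the last point of that stretch? At 100% of the stretch of the path in which the bonds change the electronic energy at B3LYP-D3(BJ)/def2-SVP in the gas phase is 43.0 kcal/mol above the minimum at the reactant end of the path, with C8-H4 at 1.11 Å (bond order 0.88), C4-H4 at 2.41 Å (0.04).

The point at 100% of that stretch is not the path's end: its energy stands 6.8 kcal/mol above the minimum at the product end of the path. The step has a 36.2 kcal/mol reaction energy in electronic energy between the minima at the two ends of the path at B3LYP-D3(BJ)/def2-SVP in the gas phase.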